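Look at what the forecaster could see, and what it could not. It saw the structures, the bonds that change, the level, the medium and what was asked. It saw no number of the calculation, and you start from the same place.

Begin with the drawing: `C/[N:1]=[N+:7](\C)[N-:4]C(=O)C(F)(F)F.C1CC1[CH:5]=[CH2:9]>>C[N:1]1[N:7](C)[N:4](C(=O)C(F)(F)F)[C@H:5](C2CC2)[CH2:9]1`. As drawn, from left to right, this step is a 1,3-dipolar cycloaddition of an azimine to an alkene. Partner A is `C/[N:1]=[N+:7](\C)[N-:4]C(=O)C(F)(F)F`, which bears N1, N4 and N7, and partner B is `[CH2:9]=[CH:5]C1CC1`, which bears C5 and C9.

What can you read off this without any calculation? N1 carries a methyl group and is drawn doubly bonded to N7. N7 is the middle nitrogen, with a methyl group of its own and the formal positive charge. N4 bears the formal negative charge and a trifluoroacetyl group. In partner B, C5 carries the cyclopropyl ring, and C9 is the bare methylene end of the double bond. What must change? N1-C9 and N4-C5 are the two new bonds, and they close a five-membered ring of N1, N7, N4, C5 and C9. C9-C5 drops to a single bond. N1-N7 drops to a single bond as well.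

What would you make of that? The forecaster reasoned that the trifluoroacetyl group would pull electron density from N4 and blunt its nucleophilicity. N4 would also have to approach C5, the substituted end of the alkene. N1 should reach the bare carbon C9 at small cost. The forecaster concluded that N1-C9 would be the more advanced bond, and that N4-C5 would lag somewhat. It guessed a length for each of the two, with N1-C9 the shorter. What about the barrier? The forecaster judged that an unactivated alkene with no strong electronic bias would give a real barrier. It guessed a figure counted from the complex of the two partners. And the look of the transition state? The forecaster pictured both forming bonds still long and the dipole only partly bent, and it concluded that the transition state would be central.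

Now open the calculation, and take the geometry to begin with. The saddle point carries a single imaginary frequency of 350i cm-1. Of the stretching of the two forming bonds in the imaginary mode, N1-C9 makes up 55%. What about the length of each forming bond? The optimised structure has N1-C9 measuring 2.07 Å at the transition state. The forecast of 2.15 Å for N1-C9 was 0.08 Å too long, which counts as a hit. At the substituted carbon you find N4-C5 measuring 2.20 Å. The forecast of 2.35 Å for N4-C5 was 0.15 Å too long, which counts as a hit. For scale, the path closes with N1-C9 measuring 1.46 Å at the product end of the path and N4-C5 measuring 1.49 Å. How many stages does the path have? Along the path the bonds change in one stage.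

One definition before we go on. By bond order is meant the Wiberg bond order in the IAO basis, at B3LYP-D3(BJ)/def2-SVP. The saddle point has an N1-C9 bond order of 0.43 at the transition state and an N4-C5 bond order of 0.31. Around the rest of the ring you read an N1-N7 bond order of 1.30, a C9-C5 bond order of 1.46 and an N7-N4 bond order of 1.18. N1-C9 has covered 43% of the way to its product bond order, and N4-C5 has covered 34% of the way to its product bond order. The two forming bonds have made 38% of their change in bond order on average. What does that make of the look of the transition state? The blind forecast that the transition state would be central does not hold: this is an early transition state.

And the frontier orbitals of the two partners? The gap from the HOMO of partner A to the LUMO of partner B at B3LYP-D3(BJ)/def2-SVP, 7.4 eV, is larger than the gap from the HOMO of partner B to the LUMO of partner A at B3LYP-D3(BJ)/def2-SVP, 4.2 eV.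

That leaves the energies, so here is how they are counted. Barriers are counted from the complex of the two partners; unless something else is named they are given in electronic energy, in the gas phase, at ωB97M-V/def2-TZVP//B3LYP-D3(BJ)/def2-SVP. What does it cost to bend the two partners into their saddle-point shapes? The electronic distortion energy of partner B at B3LYP-D3(BJ)/def2-SVP in the gas phase, 8.2 kcal/mol, is smaller than that of partner A, 14.4 kcal/mol. Against that cost stands an electronic interaction energy of -18.5 kcal/mol between the two distorted partners at the transition state at B3LYP-D3(BJ)/def2-SVP in the gas phase. Where does the step end up? The calculation arrives at a reaction energy in electronic energy between the minima at the two ends of the path at ωB97M-V/def2-TZVP//B3LYP-D3(BJ)/def2-SVP in the gas phase that comes to -38.8 kcal/mol. Finally, how high is the climb? One answer is a 4.0 kcal/mol barrier in electronic energy above the separated molecules at B3LYP-D3(BJ)/def2-SVP in the gas phase. The other answer is a 17.1 kcal/mol barrier in electronic energy above the complex of the two partners at ωB97M-V/def2-TZVP//B3LYP-D3(BJ)/def2-SVP in the gas phase. The blind forecast of 19.0 kcal/mol for the barrier in electronic energy above the complex of the two partners at ωB97M-V/def2-TZVP//B3LYP-D3(BJ)/def2-SVP in the gas phase was 1.9 kcal/mol too high, which counts as a hit.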